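Bonds to make and break, read off `[CH2:8]=[CH:4][CH:1]=[O:9].C1CO[CH:3]=[CH:7]C1>>C1CO[C@H:3]2[CH2:8][CH:4]=[CH:1][O:9][C@H:7]2C1`: C8-C3 forms, O9-C7 forms. The step drawn here, read from left to right, is a hetero-Diels-Alder reaction of a heterodiene with an alkene. The heterodiene is an open-chain unsaturated aldehyde with the heavy-atom chain C8, C4, C1, O9. C8 is a terminal methylene carbon with two hydrogens, double-bonded to C4, which carries one hydrogen. C1 also carries one hydrogen and is double-bonded to O9. The alkene partner is a six-membered ring made of one oxygen, three methylene groups, C3 and C7, with its double bond between C3 and C7. C3 is bonded to the ring oxygen and carries one hydrogen; C7 is bonded to a ring methylene and carries one hydrogen. The product side has one molecule, two fused six-membered rings sharing C3-C7. The new ring runs C3, C8, C4, C1, O9, C7. C8-C4 drops to a single bond, and C8 is now a ring methylene. C1-O9 drops to a single bond. C4-C1 rises to a double bond. C3-C7 drops to a single bond. In the product, C3 is bonded to the ring oxygen, C8, C7 and one hydrogen; C7 is bonded to O9, C3, the ring methylene and one hydrogen. Both are drawn as stereocentres. Each reaction energy is taken between the separate, relaxed molecules of the two sides; the comparison is of electronic energies in the gas phase; the geometries come from B3LYP-D3(BJ)/def2-SVP and stay the same at both levels. This step's reaction energy reads -30.3 kcal/mol at B3LYP-D3(BJ)/def2-SVP and -22.6 kcal/mol at B3LYP-D3(BJ)/def2-TZVP: a shift of +7.7 kcal/mol. Among the 174 steps counted for this class, the median shift is +7.1 kcal/mol and eight of ten fall between +6.6 kcal/mol and +7.9 kcal/mol; among those counted, this step lies inside that span. For a further step in this class, the class's rule gives its reaction energy at B3LYP-D3(BJ)/def2-TZVP as the one at B3LYP-D3(BJ)/def2-SVP plus 7.1 kcal/mol, give or take 0.8 kcal/mol, as far as that span reaches from the median; the margin tells how well the one level can stand in for the other in this class, not how accurate either is. For this step the rule yields -30.3 kcal/mol plus 7.1 kcal/mol, that is -23.2 kcal/mol; the calculation at B3LYP-D3(BJ)/def2-TZVP has -22.6 kcal/mol, 0.6 kcal/mol away, inside the margin.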